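Put yourself in the forecaster's seat, with nothing but the drawings. The forecaster thought at once of a four-centre exchange, with the reacting atoms held in a small ring. Here is what you can read off for yourself. The reactant is `C[CH:5]([OH:9])[CH:4](O)[C:3](=O)O`, and the products are `C/[CH:5]=[CH:4]/O` and `O=[C:3](O)[OH:9]`. O9 is the hydroxyl oxygen on C5, C4 is the neighbouring carbon with a hydroxyl group of its own, and C3 is the carboxyl carbon. Between the drawings C3-O9 forms, C4-C3 breaks, C5-O9 breaks, and C4-C5 rises to a double bond. The ring of reacting atoms has four members: C3, C4, C5 and O9.

How high did the forecaster set the barrier? The forecaster reasoned that a cyclic exchange of this kind should have poor orbital overlap, so it expected a very costly step. The forecaster judged that the groups on the reacting atoms would help only slightly. It reasoned that the carboxyl carbon, with two oxygens already on it, could accept the incoming oxygen. It thought that the hydroxyl group on C4 would feed the new double bond, and that the methyl group on C5 should steady some positive character there.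

What about the geometry? The forecaster argued that both breaking bonds would have to be stretched before the new bonding could compensate. It expected C4-C3 to be the more stretched of the two, since it thought the carbon-carbon bond the weaker partner. On position, the forecaster pictured a saddle point between reactant-like and product-like, and its guess was central.

Now to the calculation, geometry before energy. At the saddle point the calculation gives lengths of 1.63 Å for C3-O9 and 1.79 Å for C4-C3 and 2.03 Å for C5-O9 at the transition state. A word on definitions before you read bond orders: charges are IAO charges and bond orders are Wiberg bond orders in the IAO basis, at B3LYP-D3(BJ)/def2-SVP on the data set's geometries. The calculation gives a C4-C3 bond order of 0.57 at the transition state and a C5-O9 bond order of 0.32. The new bond shows a C3-O9 bond order of 0.62, and beside it the calculation finds a C4-C5 bond order of 1.23. How far has each bond come? On the two breaking bonds: C4-C3 stands at 40% of its change in bond order, and C5-O9 stands at 67% of its change in bond order. On the forming bond: C3-O9 stands at 60% of its change in bond order. For the average, the three forming and breaking bonds have made 56% of their change in bond order on average.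

Where does the charge sit in the ring? The calculation puts C3 with a charge of 0.58 e and O9 with a charge of -0.58 e.

Next the energies, and you need the convention for them: unless something else is named, an energy here is an electronic energy at B3LYP-D3/TZVP in the gas phase, and a barrier is counted from the reactant as the data set optimised it on its own. The energies are the RGD1 data set's own, at B3LYP-D3/TZVP; the set assigned the saddle point to this reaction with a trained classifier and reports no path followed from it at a DFT level; bond orders and charges are ours, at B3LYP-D3(BJ)/def2-SVP on the data set's geometries. The calculation gives a barrier of 66.0 kcal/mol in electronic energy at B3LYP-D3/TZVP in the gas phase (above the reactant as the data set optimised it on its own). For the two sides it gives a reaction energy of 23.2 kcal/mol in electronic energy at B3LYP-D3/TZVP in the gas phase (between the molecules of the two sides, each as the data set optimised it on its own). For the way back it gives a 42.8 kcal/mol reverse barrier in electronic energy at B3LYP-D3/TZVP in the gas phase (above the separate products, each as the data set optimised it on its own).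

Now take the guesses one at a time. On the height: the blind forecast of 70.0 kcal/mol for the barrier in electronic energy at B3LYP-D3/TZVP in the gas phase (above the reactant as the data set optimised it on its own) came out 4.0 kcal/mol too high. On the carbon-carbon bond: the blind forecast of 2.15 Å for C4-C3 at the transition state came out 0.36 Å too long. On the carbon-oxygen bond that breaks: the forecast of 1.95 Å for C5-O9 came out 0.08 Å too short, which counts as a hit. And on the position of the saddle point: the blind forecast that the transition state would be central holds: the saddle point is central.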